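`C[C:8](C#N)=[N+:3]=[N-:9].COC(=O)[C:1]#[N:2]`

C8 of `C[C:8](C#N)=[N+:3]=[N-:9]` carries a methyl group and a cyano group and is doubly bonded to N3, which is doubly bonded to the terminal N9; as drawn, N3 has the formal plus charge and N9 the formal minus charge. C1 of `COC(=O)[C:1]#[N:2]` carries an ester group and is triply bonded to N2. The right-hand side is one molecule, `COC(=O)[C:1]1=[N:2][N:9]=[N:3][C@@:8]1(C)C#N`. As drawn, from left to right, this step is a 1,3-dipolar cycloaddition of a diazo compound to a nitrile.

Two bonds form, C8-C1 and N9-N2, and both join the two molecules: the carbon end of the diazo unit bonds to the nitrile carbon, and the terminal nitrogen bonds to the nitrile nitrogen. No bond breaks outright. C8-N3 drops to a single bond. C1-N2, triple in the nitrile, is double in the product. The new ring has five atoms, in the order C1, N2, N9, N3, C8, with three nitrogens in a row. The formal charges of the diazo unit are gone: the product is drawn neutral at every atom. C8 now has four different neighbours, namely the methyl group, the cyano group, N3 and C1, and the drawing gives it a defined configuration. The ester group and the cyano group stand on neighbouring ring atoms, C1 and C8.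

The comparison is of electronic energies in the gas phase; one set of geometries, optimised at B3LYP-D3(BJ)/def2-SVP, serves both levels; each reaction energy is taken between the separate, relaxed molecules of the two sides. This step's reaction energy reads -1.3 kcal/mol at B3LYP/def2-SVP and -8.2 kcal/mol at B3LYP-D3(BJ)/def2-SVP, a shift of -6.9 kcal/mol. Among the 63 steps counted for this class, the same change of level shifts the reaction energy by -6.5 kcal/mol in the median, by -8.5 kcal/mol to -5.0 kcal/mol in eight of ten; among those counted, this step lies inside that span. On a further step of the class, take 6.5 kcal/mol off its reaction energy at B3LYP/def2-SVP to estimate the one at B3LYP-D3(BJ)/def2-SVP, usually to within 2.0 kcal/mol, that span's farthest reach from its median; the margin is on the shift between the two levels alone, not on how accurate either level is. For this step the rule yields -1.3 kcal/mol less 6.5 kcal/mol, that is -7.8 kcal/mol; the calculation at B3LYP-D3(BJ)/def2-SVP has -8.2 kcal/mol, 0.4 kcal/mol away, inside the margin.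

How often such an estimate holds was counted on some computed cases of the class; for further cases it may hold less often.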